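The forecaster had before it the drawn structures of the reactant `C[C-:4]=[N+:9]=[C:1](O)[CH2:5][CH3:8]` and the product `C[C:4](=[N:9][C:1](O)=[CH2:5])[CH3:8]`, the bonds that change, and the level and medium of the calculation; it had no number of that calculation. The drawings themselves say this. In the reactant the methyl carbon C8 is bonded to the methylene carbon C5, and C5 is bonded to C1, which bears the hydroxyl group. C1 is bonded to N9, which carries the formal positive charge, and N9 is bonded to C4, which carries the formal negative charge and a methyl group of its own. In the product C8 is bonded to C4. Between the two drawings C8-C4 forms and C8-C5 breaks, while C1-C5 rises to a double bond and C1-N9 drops to a single bond. The reacting atoms C8, C5, C1, N9 and C4 form a ring of five at the saddle point.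

The forecaster reasoned that a methyl group has neither a lone pair nor a pi system with which to hold a bridging position. It would therefore have to be handed over as a roughly trigonal fragment, held by two long and weak partial bonds. The forecaster judged such a shift over five atoms to be geometrically awkward and electronically unassisted, and it expected the hydroxyl group and the methyl substituent to give only mild help. A high barrier was expected in spite of a product that the forecaster thought much the more stable side. On geometry, the forecaster expected the forming bond to be a little longer than the breaking one. It reasoned that the carbanionic carbon would reach for the methyl group while the old bond had not yet yielded. The forecaster held that the bridging methyl group would keep the two distances alike, so it expected a central transition state.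

Geometry comes before the energies. At the saddle point the calculation gives 2.37 Å for C8-C4 and 2.15 Å for C8-C5 at the transition state. For what follows, by bond order is meant the Wiberg bond order in the IAO basis, by charge the IAO charge, at B3LYP-D3(BJ)/def2-SVP on the data set's geometries. The calculation gives C8-C4 with a bond order of 0.42 at the transition state and C8-C5 with a bond order of 0.49. The two bonds of the backbone appear as C1-C5 with a bond order of 1.36 and C1-N9 with a bond order of 1.30. On how far the two bonds to the methyl carbon stand: on average the two forming and breaking bonds stand at 46% of their change in bond order.

For the energies a convention is needed: unless something else is named, an energy here is an electronic energy at B3LYP-D3/TZVP in the gas phase, and a barrier is counted from the reactant as the data set optimised it on its own. The energies are the RGD1 data set's own, at B3LYP-D3/TZVP; the set assigned the saddle point to this reaction with a trained classifier and reports no path followed from it at a DFT level; bond orders and charges are ours, at B3LYP-D3(BJ)/def2-SVP on the data set's geometries. The calculation gives a 56.8 kcal/mol barrier in electronic energy at B3LYP-D3/TZVP in the gas phase (above the reactant as the data set optimised it on its own). For the two sides it gives a reaction energy of -29.0 kcal/mol in electronic energy at B3LYP-D3/TZVP in the gas phase (between the molecules of the two sides, each as the data set optimised it on its own). The back reaction has a reverse barrier of 85.8 kcal/mol in electronic energy at B3LYP-D3/TZVP in the gas phase (above the product as the data set optimised it on its own).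

The verdicts can now be taken item by item. On the barrier, the blind forecast of 45.0 kcal/mol for the barrier in electronic energy at B3LYP-D3/TZVP in the gas phase (above the reactant as the data set optimised it on its own) came out 11.8 kcal/mol too low. On the forming bond, the blind forecast of 2.25 Å for C8-C4 at the transition state came out 0.12 Å too short, which counts as a hit. On the breaking bond, the forecast of 2.15 Å for C8-C5 came out exactly right, which counts as a hit. On the position of the saddle point, the blind forecast that the transition state would be central holds: the transition state is central.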